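What can be read off the reactant `[H]/[N:6]=[C:10](/C)[CH2:4][CH:9](O)[NH2:2]` as drawn? C9 carries a hydroxyl group and the amino nitrogen N2. The methylene carbon C4 joins C9 to the imine carbon C10, which bears a methyl group and is doubly bonded to N6.

Which bonds change in each channel? In channel 3, written `[H]/[N:6]=[C:10](/C)[CH2:4][CH:9](O)[NH2:2]>>[H]/[N:2]=[CH:9]\O.C[C:10]([NH2:6])=[CH2:4]`, N6-H2a forms, N2-H2a breaks and C9-C4 breaks, and the reacting atoms make a ring of six. The drawn structures also show that C9-N2 rises to a double bond, C4-C10 rises to a double bond and C10-N6 drops to a single bond. Channel 1, `[H]/[N:6]=[C:10](/C)[CH2:4][CH:9](O)[NH2:2]>>[H]/[N:2]=[CH:9]/O.C[C:10]([NH2:6])=[CH2:4]`, has the same list with the other amino hydrogen: N6-H2b forms, N2-H2b breaks and C9-C4 breaks. Its small product `[H]/N=C/O` differs from `[H]/N=C\O` in the geometry drawn about the new double bond. Channel 2, `[H]/N=[C:10](/C)[CH2:4][CH:9](O)[NH2:2]>>O[CH:9]=[CH2:4].[H]/N=[C:10](/C)[NH2:2]`, is of another kind: C10-N2 forms, C4-C10 breaks and C9-N2 breaks, in a ring of four atoms.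

What would one expect from the structures alone? The forecaster reasoned that the six-membered hydrogen transfers would be geometrically relaxed, with the hydrogen handed between two nitrogens of like basicity. It reasoned that the four-membered ring of channel 2 would have to break two sigma bonds while making one, so that its barrier should stand above the others by a wide margin. Between the two hydrogen transfers the forecaster thought that channel 1 would place the retained amino hydrogen and the hydroxyl group on opposite sides of the new double bond. It expected a stabilising contact between the nitrogen lone pair and the hydroxyl hydrogen to develop there, and it expected channel 3 to come a little above channel 1.

How far have the bonds come at each saddle point? A word on the measure: by bond order is meant the Wiberg bond order in the IAO basis, at B3LYP-D3(BJ)/def2-SVP on the data set's geometries. In channel 3, C9-C4 has made 70% of its change in bond order at the transition state of channel 3, while N6-H2a has made 34% of its change in bond order and N2-H2a has made 38% of its change in bond order. On the carbon-carbon bond against the hydrogen transfer: C9-C4 is further along than N6-H2a at the transition state of channel 3, and at the transition state of channel 3, C9-C4 is further along than N2-H2a.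

Does channel 1 show the same distribution? There C9-C4 has made 68% of its change in bond order at the transition state of channel 1, N6-H2b has made 38% of its change in bond order, and N2-H2b has made 40% of its change in bond order. The calculation gives a synchronicity of 0.80 at the transition state of channel 1 and a synchronicity of 0.76 at the transition state of channel 3.

And the four-membered ring? In channel 2, C10-N2 has made 69% of its change in bond order at the transition state of channel 2, C9-N2 has made 58% of its change in bond order, and C4-C10 has made 31% of its change in bond order. On the carbon-carbon bond of this ring: at the transition state of channel 2, C10-N2 is further along than C4-C10, and at the transition state of channel 2, C4-C10 is less advanced than C9-N2. On position, the transition state is central in all three channels.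

How high are the barriers? The convention comes before the energies: unless something else is named, an energy here is an electronic energy at B3LYP-D3/TZVP in the gas phase, and a barrier is counted from the reactant as the data set optimised it on its own. The energies are the RGD1 data set's own, at B3LYP-D3/TZVP; the set assigned each saddle point to its reaction with a trained classifier and reports no path followed from any of them at a DFT level; bond orders and charges are ours, at B3LYP-D3(BJ)/def2-SVP on the data set's geometries. On the ranking of the three channels, the blind forecast that the barriers would rise in the order channel 1, channel 3 and channel 2 holds: in rising order of the barrier in electronic energy at B3LYP-D3/TZVP in the gas phase (above the reactant as the data set optimised it on its own): channel 1, 40.4 kcal/mol; channel 3, 44.9 kcal/mol; channel 2, 73.3 kcal/mol.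

What does the calculation give for the two hydrogen transfers side by side? By the calculation, the barrier in electronic energy at B3LYP-D3/TZVP in the gas phase (above the reactant as the data set optimised it on its own) of channel 3 lies 4.5 kcal/mol above that of channel 1. On that count channel 1 is favoured over channel 3, of the channels that the data set holds from this reactant.

Do the reaction energies separate the channels? The calculation gives them in rising order of the reaction energy in electronic energy at B3LYP-D3/TZVP in the gas phase (between the molecules of the two sides, each as the data set optimised it on its own): channel 2, 13.9 kcal/mol, and channel 1, 14.2 kcal/mol, and channel 3, 14.2 kcal/mol, about the same.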